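Look at what the two paths share. You start from the same pair of molecules, the ylide `C=C/[CH:2]=[N+:3](/C)[CH2-:6]` and the alkyne `c1ccc([C:5]#[CH:8])nc1`. In the ylide, N3 carries the formal positive charge and the methyl group, C2 carries the vinyl group, and C6 is a methylene end with the formal negative charge. In the alkyne, C5 carries the pyridine ring and C8 carries a hydrogen. Whichever way they meet, the ylide brings its two outer carbons, C2 and C6, to the two alkyne carbons, and two bonds form. What else is common? The C2-N3 double bond drops to a single bond, the triple bond between C5 and C8 ends up as a double bond, and the product has a ring of five atoms: C2, N3, C6, C8 and C5.

So where is the fork? It lies in the pairing. You can see one pairing in the drawn reaction `C=C/[CH:2]=[N+:3](/C)[CH2-:6].c1ccc([C:5]#[CH:8])nc1>>C=C[C@H:2]1[N:3](C)[CH2:6][CH:8]=[C:5]1c1ccccn1`: C2 bonds to C5 and C6 bonds to C8, the substituted carbon of the ylide meeting the substituted carbon of the alkyne. That gives `C=C[C@@H:2]1[C:5](c2ccccn2)=[CH:8][CH2:6][N:3]1C`, with the pyridine ring on the ring carbon next to C2. The other pairing joins C2 to C8 and C6 to C5, substituted carbon at unsubstituted carbon, and gives `C=C[C@H]1C=C(c2ccccn2)CN1C`.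

Two questions are open for you. How do the new bonds stand at each transition state? And how high is each barrier?

Take the geometry. By bond order is meant the Wiberg bond order in the IAO basis, at B3LYP-D3(BJ)/def2-SVP. In both paths the reacting atoms form a ring of five atoms at the transition state. Follow the substituted carbon at substituted carbon path to its saddle point, and the optimised structure has 2.84 Å for C2-C5 and 2.33 Å for C6-C8 at the transition state of the substituted carbon at substituted carbon path. There, the two forming bonds have made 15% of their change in bond order on average. Now the other pairing. Its saddle point has 2.34 Å for C2-C8 and 2.48 Å for C6-C5 at the transition state of the substituted carbon at unsubstituted carbon path, and the two forming bonds have made 21% of their change in bond order on average.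

What about the barriers? Unless the sentence names something else, read every energy as electronic energy at ωB97M-V/def2-TZVP on geometries from B3LYP-D3(BJ)/def2-SVP in the gas phase and every barrier as measured from the separated molecules. Set side by side in the calculation, going from the substituted carbon at substituted carbon path to the substituted carbon at unsubstituted carbon path raises the barrier in electronic energy above the separated molecules at ωB97M-V/def2-TZVP//B3LYP-D3(BJ)/def2-SVP in the gas phase by 2.0 kcal/mol, from -3.1 kcal/mol to -1.1 kcal/mol. The substituted carbon at substituted carbon path is favoured over the substituted carbon at unsubstituted carbon path, of the paths computed.

What sets the two transition states apart? Start with how evenly each pair of bonds has come: the synchronicity at the transition state of the substituted carbon at unsubstituted carbon path, 0.86, is larger than that at the transition state of the substituted carbon at substituted carbon path, 0.49. Where do the saddle points stand along their paths? The transition state is early in both paths, and the mean share of their change in bond order that the two forming bonds have made at the transition state of the substituted carbon at unsubstituted carbon path, 21%, is larger than that at the transition state of the substituted carbon at substituted carbon path, 15%. Which bond has come further in the substituted carbon at substituted carbon path? C6-C8 at the transition state of the substituted carbon at substituted carbon path, 2.33 Å, is shorter than C2-C5, 2.84 Å, and C6-C8 is further along than C2-C5 at the transition state of the substituted carbon at substituted carbon path. And the lengths at the other saddle point? C6-C5 at the transition state of the substituted carbon at unsubstituted carbon path, 2.48 Å, is longer than C2-C8, 2.34 Å.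

Do the two products differ in energy? The reaction energy in electronic energy between the separate, relaxed molecules of the two sides at ωB97M-V/def2-TZVP//B3LYP-D3(BJ)/def2-SVP in the gas phase on the substituted carbon at substituted carbon path, -85.2 kcal/mol, and that on the substituted carbon at unsubstituted carbon path, -85.7 kcal/mol, are about the same. Now look back at the barriers: the barrier in electronic energy above the separated molecules at B3LYP-D3(BJ)/def2-SVP in the gas phase on the substituted carbon at unsubstituted carbon path, -3.4 kcal/mol, is higher than that on the substituted carbon at substituted carbon path, -8.7 kcal/mol.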